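In `COCc1ccc[c:8]([C:3](=O)[N:6]=[N+:7]=[N-:5])c1>>COCc1ccc[c:8]([N:6]=[C:3]=O)c1.[N:7]#[N:5]` I need these bond changes: C8-N6 forms, C8-C3 breaks, N6-N7 breaks. C3-N6 rises to a double bond. N7-N5 rises to a triple bond.

I read the left side atom by atom. C8 is a carbon of the six-membered ring, and it carries C3. C3 carries the oxygen and N6. N6 carries N7, and N7 carries N5. Now the right side. C8 carries N6, N6 is joined to C3, and C3 still holds its oxygen. N7 and N5 stand apart as `N#N`. So the ring carbon C8 changes partner, from C3 to N6. The methoxymethyl group on the ring stands outside all of these changes.

As drawn, from left to right, this step is a Curtius rearrangement.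

I have a saddle point for this step, optimised at B3LYP-D3(BJ)/def2-SVP along with the minima on both sides. Each of the four other levels is a single point on those structures. Three questions are open. What does each other level do to the barrier? How high is the barrier at each level? What reaction energy does each level give?

Unless something else is named, an energy here is an electronic energy at B3LYP-D3(BJ)/def2-SVP in the gas phase, and a barrier is counted from the reactant at its lowest located minimum.

I take the shifts now, one functional after another. Set against B3LYP-D3(BJ)/def2-SVP, PBE0-D3(BJ)/def2-SVP//B3LYP-D3(BJ)/def2-SVP raises the barrier, counted from the reactant at its lowest located minimum, by 4.9 kcal/mol, both in electronic energy in the gas phase. I keep that functional and change the basis set. Set against B3LYP-D3(BJ)/def2-SVP, PBE0-D3(BJ)/def2-TZVP//B3LYP-D3(BJ)/def2-SVP lowers the barrier, counted from the reactant at its lowest located minimum, by 1.7 kcal/mol, both in electronic energy in the gas phase. Now I switch to a different functional, with the basis set of the opening shift. Set against B3LYP-D3(BJ)/def2-SVP, ωB97X-D/def2-SVP//B3LYP-D3(BJ)/def2-SVP raises the barrier, counted from the reactant at its lowest located minimum, by 2.3 kcal/mol, both in electronic energy in the gas phase. One more basis set remains with this functional. Set against B3LYP-D3(BJ)/def2-SVP, ωB97X-D/6-311+G(d,p)//B3LYP-D3(BJ)/def2-SVP lowers the barrier, counted from the reactant at its lowest located minimum, by 5.3 kcal/mol, both in electronic energy in the gas phase.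

Next come the barriers themselves, in the same order, and I begin with the level of the geometry. The calculation gives a barrier in electronic energy above the reactant at its lowest located minimum at B3LYP-D3(BJ)/def2-SVP in the gas phase that comes to 40.9 kcal/mol. The opening single point yields a barrier in electronic energy above the reactant at its lowest located minimum at PBE0-D3(BJ)/def2-SVP//B3LYP-D3(BJ)/def2-SVP in the gas phase that comes to 45.8 kcal/mol. The second single point has a barrier in electronic energy above the reactant at its lowest located minimum at PBE0-D3(BJ)/def2-TZVP//B3LYP-D3(BJ)/def2-SVP in the gas phase that comes to 39.2 kcal/mol. For the third, I write down a barrier in electronic energy above the reactant at its lowest located minimum at ωB97X-D/def2-SVP//B3LYP-D3(BJ)/def2-SVP in the gas phase that comes to 43.2 kcal/mol. The closing single point carries a barrier in electronic energy above the reactant at its lowest located minimum at ωB97X-D/6-311+G(d,p)//B3LYP-D3(BJ)/def2-SVP in the gas phase that comes to 35.7 kcal/mol.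

Now the third question. The left side is `COCc1cccc(C(=O)N=[N+]=[N-])c1`, and the right side is `COCc1cccc(N=C=O)c1` with `N#N`. I begin again with the level of the geometry, where the calculation finds a reaction energy of -44.0 kcal/mol in electronic energy between the separate, relaxed molecules of the two sides at B3LYP-D3(BJ)/def2-SVP in the gas phase. The next entry in my notes is a reaction energy of -40.1 kcal/mol in electronic energy between the separate, relaxed molecules of the two sides at PBE0-D3(BJ)/def2-SVP//B3LYP-D3(BJ)/def2-SVP in the gas phase. Then I note a reaction energy of -43.7 kcal/mol in electronic energy between the separate, relaxed molecules of the two sides at PBE0-D3(BJ)/def2-TZVP//B3LYP-D3(BJ)/def2-SVP in the gas phase. The step then shows a reaction energy of -46.5 kcal/mol in electronic energy between the separate, relaxed molecules of the two sides at ωB97X-D/def2-SVP//B3LYP-D3(BJ)/def2-SVP in the gas phase. I close with a reaction energy of -50.7 kcal/mol in electronic energy between the separate, relaxed molecules of the two sides at ωB97X-D/6-311+G(d,p)//B3LYP-D3(BJ)/def2-SVP in the gas phase.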